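Methyl groups and a formyl group sit on or next to the reacting atoms of this step, and the reaction as drawn shows where: `C[C:4]#[N+:1][O-:2].C[C:8](C)=[CH:5]C=O>>C[C:4]1=[N:1][O:2][C:8](C)(C)[C@@H:5]1C=O`. The step drawn here, read from left to right, is a 1,3-dipolar cycloaddition of a nitrile oxide to an alkene.

What does the nitrile oxide carry? In `C[C:4]#[N+:1][O-:2]` the chain runs from a methyl group through C4 and N1 to O2. C4 is joined to N1 by a triple bond, and the methyl group is its one substituent. N1 carries a formal positive charge and O2 a formal negative charge. O2 is a terminal oxygen with nothing else attached to it.

What does the alkene carry? In `C[C:8](C)=[CH:5]C=O` the double bond joins C5 and C8. C8 bears two methyl groups. C5 bears one hydrogen and a formyl group, so the carbon-oxygen double bond of that group stands next to the reacting carbon. That carbon-oxygen double bond is unchanged in the drawn product.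

Which atoms meet? The nitrile oxide brings three of the reacting atoms, C4, N1 and O2, and the alkene brings two, C5 and C8. C4, the carbon with the methyl group, meets C5, the alkene carbon with the formyl group. O2 meets C8, the alkene carbon with the two methyl groups.

Which bonds change as drawn? Two bonds form: C4-C5 and O2-C8. No bond is drawn as breaking. C5-C8 drops to a single bond. C4-N1 drops to a double bond. N1-O2 is drawn as a single bond on both sides of the arrow.

What does the product look like? In `C[C:4]1=[N:1][O:2][C:8](C)(C)[C@@H:5]1C=O` a ring of five atoms runs from C4 through N1, O2, C8 and C5 and back to C4. The formal charges of the nitrile oxide are gone from the drawing. C4 keeps its methyl group, C8 keeps both of its methyl groups, and C5 keeps its hydrogen and its formyl group. C5 now has four different neighbours, and the product is drawn with one configuration at that carbon.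

What shape do the reacting atoms take between these two ends? At the saddle point they form a ring of five atoms, and the carbon-oxygen double bond of the formyl group lies s-trans to the reacting C5-C8 double bond.

Counted from the complex of the two partners, the energies are electronic, at B3LYP-D3(BJ)/def2-SVP in the gas phase; how far a bond has come is measured by the share made of its change in Wiberg bond order from end to end of the path. 16.4 kcal/mol up to the saddle point, -27.5 kcal/mol from end to end of the path. At the saddle point C4-C5 measures 2.23 Å (bond order 0.27) and O2-C8 measures 2.18 Å (bond order 0.27).

At the saddle point the two forming bonds have come 29% of their way on the mean; its class, 1,461 steps computed alike, has a median of 26%, with eight of ten from 21% to 31%: this step lies inside that span. Of these steps the half with a reaction energy of -34.6 kcal/mol or under has its saddle points at a median of 24%, the other half at 29%: in this class the bonds have come less far at the saddle points of the more downhill steps; this step is of the less downhill half. Beside two other classes computed alike, from the most downhill on, each with its median reaction energy and the median of how far the bonds have come at its saddle points: this step's class, 1,461 steps: -34.6 kcal/mol, 26%; a propargyl Claisen-type [3,3]-sigmatropic rearrangement to an allene, 120 steps: -24.9 kcal/mol, 38%; a [1,7]-sigmatropic hydrogen shift, 67 steps: -3.7 kcal/mol, 49%. For steps of this kind the more reliable ωB97M-V/def2-TZVP puts the reaction energy about 10 kcal/mol lower than B3LYP-D3(BJ)/def2-SVP does, which would make it about -38 kcal/mol for this step. At ωB97M-V/def2-TZVP the median reaction energy for this step's class would be about -45 kcal/mol in place of -34.6 kcal/mol.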